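`[CH:7]#[N+:4][CH2-:5].C[Si](C)(C)O[CH:9]=[CH2:1]`

C7-C9 and C5-C1 are the two bonds I have to make, and nothing is drawn as breaking: `[CH:7]#[N+:4][CH2-:5].C[Si](C)(C)O[CH:9]=[CH2:1]>>C[Si](C)(C)O[C@@H:9]1[CH:7]=[N:4][CH2:5][CH2:1]1`. I read the ends. C7 carries one hydrogen and is joined to N4 through a triple bond. N4 holds the formal positive charge. C5 is a methylene end with the formal negative charge. On the other side, C9 bears the oxygen with its trimethylsilyl group, and C1 is the terminal methylene. C9-C1 drops to a single bond, and C7-N4 drops to a double bond. C9, C7, N4, C5 and C1 then make a five-membered ring, and the formal charges are gone from the product. As drawn, from left to right, this step is a 1,3-dipolar cycloaddition of a nitrile ylide to an alkene.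

One saddle point lies between these two sides. I take it and the minima on both sides as optimised at B3LYP-D3(BJ)/def2-SVP in the gas phase. Every other level here is a single point on those geometries. So my questions are plain. What does a new basis set do to this barrier? What does a new functional do? And what value stands at each level once the shifts are told? What follows is electronic energy at B3LYP-D3(BJ)/def2-SVP in the gas phase, with each barrier counted from the separated molecules, wherever nothing else is named.

I start with a swap of basis set alone. Computed on the saddle point I already hold, with B3LYP-D3(BJ)/def2-SVP as the reference, B3LYP-D3(BJ)/6-31G(d)//B3LYP-D3(BJ)/def2-SVP gives a barrier, counted from the separated molecules, that is 1.9 kcal/mol lower, in electronic energy in the gas phase. Then I put a second functional on that same basis set. In the calculation, with B3LYP-D3(BJ)/def2-SVP as the reference, M06-2X/6-31G(d)//B3LYP-D3(BJ)/def2-SVP moves the barrier, counted from the separated molecules, by no more than 0.3 kcal/mol, in electronic energy in the gas phase: the two values count as about the same. Last comes another basis set under that second functional. On those same structures, with B3LYP-D3(BJ)/def2-SVP as the reference, M06-2X/def2-TZVP//B3LYP-D3(BJ)/def2-SVP gives a barrier, counted from the separated molecules, that is 3.1 kcal/mol higher, in electronic energy in the gas phase.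

Now the barriers themselves, in that order of levels. My starting value is a 7.2 kcal/mol barrier at B3LYP-D3(BJ)/def2-SVP in the gas phase, in electronic energy, above the separated molecules. The swap of basis set leaves me with a 5.3 kcal/mol barrier at B3LYP-D3(BJ)/6-31G(d)//B3LYP-D3(BJ)/def2-SVP in the gas phase, in electronic energy, above the separated molecules. The second functional on that basis set comes out with a 7.5 kcal/mol barrier at M06-2X/6-31G(d)//B3LYP-D3(BJ)/def2-SVP in the gas phase, in electronic energy, above the separated molecules. The last single point carries a 10.3 kcal/mol barrier at M06-2X/def2-TZVP//B3LYP-D3(BJ)/def2-SVP in the gas phase, in electronic energy, above the separated molecules.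

What about the product side of the path? I take the levels in that order again. The geometry's own level has a reaction energy of -66.0 kcal/mol at B3LYP-D3(BJ)/def2-SVP in the gas phase, in electronic energy, between the separate, relaxed molecules of the two sides. The swap of basis set yields a reaction energy of -70.8 kcal/mol at B3LYP-D3(BJ)/6-31G(d)//B3LYP-D3(BJ)/def2-SVP in the gas phase, in electronic energy, between the separate, relaxed molecules of the two sides. I write down a reaction energy of -77.0 kcal/mol at M06-2X/6-31G(d)//B3LYP-D3(BJ)/def2-SVP in the gas phase, in electronic energy, between the separate, relaxed molecules of the two sides for the second functional on that basis set. The last single point carries a reaction energy of -69.5 kcal/mol at M06-2X/def2-TZVP//B3LYP-D3(BJ)/def2-SVP in the gas phase, in electronic energy, between the separate, relaxed molecules of the two sides.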